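The methoxycarbonyloxy member: `c1ccc([C:9]#[N+:1][CH2-:3])cc1.COC(=O)OC[C:2]#[CH:4]>>COC(=O)OC[C:2]1=[CH:4][C:9](c2ccccc2)=[N:1][CH2:3]1`

The trifluoromethyl member: `c1ccc([C:9]#[N+:1][CH2-:3])cc1.FC(F)(F)C[C:2]#[CH:4]>>FC(F)(F)C[C:2]1=[CH:4][C:9](c2ccccc2)=[N:1][CH2:3]1`

The two reactions drawn here belong to one class: read from left to right, each is a 1,3-dipolar cycloaddition of a nitrile ylide to an alkyne.

One swap separates the two structures, and it sits on the alkyne: the methoxycarbonyloxy member has a methoxycarbonyloxy group on the methylene carbon attached to C2, and the trifluoromethyl member has a trifluoromethyl group on that same methylene carbon. The other partner is the same molecule in both members, a nitrile ylide: a phenyl ring on C9, C9 triply bonded to the positively charged N1, and N1 bonded to C3, a methylene end with the negative charge. The alkyne is terminal: C4 carries a hydrogen, and C2 carries the methylene carbon with the changed group. In both members C9-C4 forms and C3-C2 forms, and no bond breaks as drawn. C4-C2, drawn triple in the alkyne, stands as a double bond in the product, and N1 ends up double-bonded to C9. The changed group stands on neither C2 nor C4: its methylene carbon is next to C2, and the group itself is one atom further off. Each product is a five-membered ring with one nitrogen. Reading round it gives N1, C3, C2, C4, C9. The phenyl ring stays on C9, and the methylene carbon with the changed group stands on C2, outside the ring.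

Gaps of 1.0 kcal/mol or less are left uncalled; a barrier means, for both members, the height above the separated molecules; the energies in both media rest on the geometries optimised in the gas phase; the kind of energy and the level stay the same throughout: electronic energy, at B3LYP-D3(BJ)/def2-SVP. The barriers in the gas phase are 2.9 kcal/mol for the methoxycarbonyloxy member and 4.6 kcal/mol for the trifluoromethyl member: the two lie 1.7 kcal/mol apart, and the methoxycarbonyloxy member has the lower barrier. The methoxycarbonyloxy member comes to a barrier of 3.7 kcal/mol in a conductor-like polarizable continuum model of acetonitrile, the trifluoromethyl member to one of 5.9 kcal/mol; the methoxycarbonyloxy member's is the lower by 2.2 kcal/mol. From the gas phase to the conductor-like model of acetonitrile the methoxycarbonyloxy member's barrier moves by +0.8 kcal/mol and the trifluoromethyl member's by +1.3 kcal/mol; the gap, the trifluoromethyl member's barrier less the methoxycarbonyloxy member's, goes from +1.7 kcal/mol to +2.2 kcal/mol: a move of 0.5 kcal/mol. For the 164 pairs counted in this class, which 191 reactions make up, the same change of medium moves a barrier by 1.8 kcal/mol in the median and a pair's gap by 0.5 kcal/mol, sizes without sign; eight of ten gaps move by 0.9 kcal/mol or less; counted over the 113 pairs whose gap is called in the gas phase: the same order in the conductor-like model of acetonitrile in 104, the other order in none, too close to call in 9; the count takes in this pair too. Turning to a further pair of the class, carry the gap over from the gas phase to the conductor-like model of acetonitrile unchanged and allow 0.9 kcal/mol, which covers eight cases of ten; a barrier by itself moves by 1.8 kcal/mol in the median, at least twice as far as a gap (0.5 kcal/mol); what is counted is what the change of medium does to a pair's gap, not the error of the continuum model. The gap of this pair moves by 0.5 kcal/mol, which lies within the 0.9 kcal/mol that covers eight cases of ten; and the order stands: the lower barrier is the methoxycarbonyloxy member's in the gas phase and in the conductor-like model of acetonitrile.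

How often such an estimate holds was counted on some computed cases of the class; for further cases it may hold less often.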